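Which groups sit on or next to the reacting atoms? The drawing answers that: `C[N:6]1[C:8](=[O:10])[C:2](=[O:5])[CH:3]=[C:4]1c1cccnc1>>C/[N:6]=[C:4](\c1cccnc1)[CH:3]=[C:2]=[O:5].[C-:8]#[O+:10]`. N6 carries a methyl group. C4 carries a pyridine ring, joined through a ring carbon that stands one carbon away from the pyridine nitrogen. C3, next to C4, carries a hydrogen. C8 and C2 carry no substituent beyond their oxygens: O10 on C8 and O5 on C2, each drawn as a carbonyl group, the two carbonyl carbons bonded to each other.

As drawn, from left to right, this step is a loss of carbon monoxide from a pyrrole-2,3-dione to an imidoylketene.

What ring is taken apart? The reactant holds one ring of five atoms beside the pyridine ring. Going round it, N6 is bonded to C8, C8 to C2, C2 to C3, C3 to C4, and C4 back to N6. The bond between C3 and C4 is drawn double, and C8 stands between N6 and C2.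

Which bonds break? Two of them: N6-C8 and C8-C2. Both end at C8, so that atom leaves with O10 and nothing else. No bond forms between atoms that were apart in the reactant.

What becomes of the atoms left behind? N6, now bonded to the methyl group and to C4 alone, has N6-C4 as its new multiple bond: N6-C4 rises to a double bond. C3-C4 drops to a single bond. C2-C3 rises to a double bond. C2 stays bonded to O5, drawn double on both sides of the arrow, and the chain ends in the ketene unit of C3, C2 and O5. The departing pair is drawn with a triple bond between C8 and O10, with a formal minus charge on C8 and a formal plus charge on O10.

Where do the groups end up? The methyl group stays on N6, now the imine nitrogen. The pyridine ring stays on C4, now the imine carbon. The hydrogen stays on C3, the carbon between the imine and the rest of the ketene unit. One ring has become an open chain and a molecule of two atoms.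

What remains is the place of the saddle point on the path from the ring to these two products, and where that place stands among steps of the same class.

Energies are electronic, at B3LYP-D3(BJ)/def2-SVP in the gas phase, counted from the minimum at the reactant end of the path; how far a bond has come means the share made of its change in Wiberg bond order between the path's two ends. 45.0 kcal/mol is the barrier, +37.6 kcal/mol the reaction energy. At the saddle point N6-C8 measures 2.09 Å (bond order 0.32) and C8-C2 measures 2.29 Å (bond order 0.23).

At the saddle point the two breaking bonds have come 73% of their way on the mean; its class, 182 steps computed alike, has a median of 74%, with eight of ten from 71% to 77%: this step lies inside that span. Halved at the median of their reaction energies, +37.8 kcal/mol, these steps show a median of 73% at the saddle points of the less uphill half and of 75% in the other half: in this class the bonds have come less far at the saddle points of the less uphill steps; this step is of the less uphill half. Three classes, computed alike and ordered by their median reaction energies, each with that median and, behind it, the median of how far the bonds have come at its saddle points: 55 steps of the kind a 1,3-dipolar cycloaddition of a nitrile sulfide to a nitrile: -51.7 kcal/mol, 20%; 450 steps of the kind a 1,3-dipolar cycloaddition of a sulfine (a thiocarbonyl oxide) to an alkene: -32.0 kcal/mol, 37%; this step's own class, 182 steps: +37.8 kcal/mol, 74%. On a next step of this step's class allow for 3 points to either side of the class's median: eight of ten or more of its steps lie within that; less far the less uphill that next step is. This step's reaction energy is better taken from ωB97M-V/def2-TZVP, which on the same geometries gives +28.6 kcal/mol. At ωB97M-V/def2-TZVP the median reaction energy for this step's class would be about +29 kcal/mol in place of +37.8 kcal/mol. At ωB97M-V/def2-TZVP the median reaction energy for the 1,3-dipolar cycloaddition of a sulfine to an alkene would be about -28 kcal/mol in place of -32.0 kcal/mol.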